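`COc1cccc([C@@:7]2(C)[CH:9]=[CH:2][O:5]2)c1`

The bonds to settle, by label, are O5-C7, O5-C2, C9-C7 and C2-C9, all in `COc1cccc([C@@:7]2(C)[CH:9]=[CH:2][O:5]2)c1>>COc1cccc(/[C:7](C)=[CH:9]/[CH:2]=[O:5])c1`. As drawn, from left to right, this step is a four-electron ring opening of a 2H-oxete.

Notes on the reactant: the ring has four atoms, one oxygen and three carbons, running C7, C9, C2, O5 and back to C7. C2 and C9 share the ring's double bond, and each carries one hydrogen and nothing else beyond the ring. O5 is a ring ether oxygen, bonded to the alkene carbon C2 on one side and to the saturated carbon C7 on the other. C7 is the one saturated ring atom and a quaternary stereocentre. Its four partners are O5, C9, a methyl group and a phenyl ring. That phenyl ring has a methoxy group meta to the carbon attached to C7.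

Now the changes. O5-C7 breaks, and that opens the ring. Nothing gets made between atoms that were unbonded; the other three bonds change order. O5-C2 rises to a double bond, and C2 is now an aldehyde carbon that bears its hydrogen. C9-C7 rises to a double bond, and C7 now bears the methyl group and the aryl ring as its two substituents, with C9 bearing its hydrogen. C2-C9 drops to a single bond. As drawn, the aryl ring and C2 stand trans across C9-C7, and C7 is a stereocentre no longer.

Electronic energies in the gas phase, barriers from the reactant at its lowest located minimum; both levels on geometries from B3LYP-D3(BJ)/def2-SVP. 20.6 kcal/mol at B3LYP/def2-SVP, 20.1 kcal/mol at B3LYP-D3(BJ)/def2-SVP: this step's barrier moves by -0.5 kcal/mol between the two. For that change the class's median is -0.5 kcal/mol over 206 steps computed alike; eight of ten lie between -0.9 kcal/mol and 0.0 kcal/mol; this step lies inside that span. A small median move, -0.5 kcal/mol: on a next step of this class computed alike allow for 0.5 kcal/mol around the barrier at B3LYP/def2-SVP with the median added: so near the sum came to the barrier at B3LYP-D3(BJ)/def2-SVP in eight of ten or more of these steps. Held against this step: the sum, 20.1 kcal/mol, lies 0.0 kcal/mol from the barrier at B3LYP-D3(BJ)/def2-SVP, 20.1 kcal/mol: inside the allowance.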